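The question is which bonds have to be made and broken, atom by atom, in `Fc1ccccc1[C:6]#[N+:3][S-:7].[CH2:4]=[CH2:2]>>Fc1ccccc1[C:6]1=[N:3][S:7][CH2:2][CH2:4]1`. The step drawn here, read from left to right, is a 1,3-dipolar cycloaddition of a nitrile sulfide to an alkene. C6-C4 and S7-C2 are the two bonds to be made, and the drawing marks no bond for breaking. C4-C2 drops to a single bond. C6-N3 is drawn triple in the nitrile sulfide `Fc1ccccc1[C:6]#[N+:3][S-:7]` and double in the product `Fc1ccccc1[C:6]1=[N:3][S:7][CH2:2][CH2:4]1`. In the nitrile sulfide, C6 is the carbon end of the chain C6, N3, S7: it carries a phenyl ring with a fluorine on the ring carbon adjacent to the point of attachment. N3 bears a formal positive charge and S7, at the open end of the chain, a formal negative charge. The alkene `[CH2:4]=[CH2:2]` carries only hydrogens, two on each of C4 and C2. The product is a five-membered ring of C6, N3, S7, C2 and C4, in which N3 and S7 carry no formal charge. As its zero a barrier has the separated molecules; the geometries are those optimised in the gas phase, and a solvent model enters by single-point energies on them; the level is B3LYP-D3(BJ)/def2-SVP throughout, and the kind of energy is electronic. From the gas phase to a conductor-like polarizable continuum model of toluene this step's barrier goes from 4.2 kcal/mol to 5.2 kcal/mol; the shift with the change of medium is +1.0 kcal/mol. Across the 570 steps counted in this class, the shift of the barrier has +1.4 kcal/mol as its median and +0.9 kcal/mol to +2.3 kcal/mol as the span of eight in ten; this step is one of the counted; it lies within that span. Where a further step of this class comes in, its barrier in the gas phase plus 1.4 kcal/mol stands for the one in the conductor-like model of toluene, plus or minus 0.9 kcal/mol, the farthest that the span runs from its median; no error of a continuum model is in that margin, only the spread of the shift; at 0.9 kcal/mol the margin is over half of the median's 1.4 kcal/mol: the rule says which way the barrier shifts rather than how far. With this step's own numbers the rule reads 4.2 kcal/mol plus 1.4 kcal/mol, or 5.6 kcal/mol; the barrier computed in the conductor-like model of toluene is 5.2 kcal/mol; the two lie 0.4 kcal/mol apart, inside the margin; the barrier in the gas phase, left as it is, lies 1.0 kcal/mol from the value computed in the conductor-like model of toluene.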